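`[H]/N=[C-:5]/[N+:4](=[N:6]/[H])[C:1](=C)C`

Three atoms, C1, N4 and C5, make up the ring of reacting atoms at the saddle point of this rearrangement. In the reactant `[H]/N=[C-:5]/[N+:4](=[N:6]/[H])[C:1](=C)C`, the isopropenyl group is attached through C1 to N4, which carries a formal positive charge as drawn and is doubly bonded to N6. The neighbouring carbon C5 carries the formal negative charge and is itself doubly bonded to an imine nitrogen. In the product `[H]/N=[C:5]([C:1](=C)C)/[N:4]=[N:6]/[H]`, the isopropenyl group stands on C5, and neither formal charge remains in the drawn structure. Reading the two structures side by side, C5-C1 forms and C1-N4 breaks, so the carbon substituent moves from N4 to the adjacent atom C5. The whole change is written as `[H]/N=[C-:5]/[N+:4](=[N:6]/[H])[C:1](=C)C>>[H]/N=[C:5]([C:1](=C)C)/[N:4]=[N:6]/[H]`.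

The saddle point and the minima on both sides of it were optimised at B3LYP-D3(BJ)/def2-SVP; every other level discussed below enters as a single point on those structures. Two questions are open for this case. How high is the barrier to the shift at the level that supplied the structures? And how does that value respond when the level is exchanged while the structures are kept?

A convention is needed for what comes next: unless something else is named, an energy here is an electronic energy at B3LYP-D3(BJ)/def2-SVP in the gas phase, and a barrier is counted from the minimum at the reactant end of the path. For the migration of C1, the calculation yields a 25.6 kcal/mol barrier in electronic energy above the minimum at the reactant end of the path at B3LYP-D3(BJ)/def2-SVP in the gas phase. The accompanying energy change along the path is a reaction energy of -42.5 kcal/mol in electronic energy between the minima at the two ends of the path at B3LYP-D3(BJ)/def2-SVP in the gas phase.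

The closest relative by name is taken up next, and it returns a 25.5 kcal/mol barrier in electronic energy above the minimum at the reactant end of the path at B3LYP/def2-SVP//B3LYP-D3(BJ)/def2-SVP in the gas phase. As for the displacement, set against B3LYP-D3(BJ)/def2-SVP, B3LYP/def2-SVP//B3LYP-D3(BJ)/def2-SVP moves the barrier, counted from the minimum at the reactant end of the path, by 0.1 kcal/mol, which counts as about the same, both in electronic energy in the gas phase. Between the two end points, this level assigns a reaction energy of -42.6 kcal/mol in electronic energy between the minima at the two ends of the path at B3LYP/def2-SVP//B3LYP-D3(BJ)/def2-SVP in the gas phase.

The remaining level differs in name on both sides of the slash, and its result is a 25.8 kcal/mol barrier in electronic energy above the minimum at the reactant end of the path at ωB97M-V/def2-TZVP//B3LYP-D3(BJ)/def2-SVP in the gas phase. For the end points of the path it delivers a reaction energy of -49.3 kcal/mol in electronic energy between the minima at the two ends of the path at ωB97M-V/def2-TZVP//B3LYP-D3(BJ)/def2-SVP in the gas phase. What is shown concerns this saddle point and these three levels only, and for the barrier, set against B3LYP-D3(BJ)/def2-SVP, ωB97M-V/def2-TZVP//B3LYP-D3(BJ)/def2-SVP moves the barrier, counted from the minimum at the reactant end of the path, by 0.2 kcal/mol, which counts as about the same, both in electronic energy in the gas phase.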